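In `C[O:5][CH2:1]C.[H]/[N:4]=[CH:8]/C(C)C>>CC(C)[CH:8]([NH:4][CH2:1]C)[O:5]C`, N4-C1 and C8-O5 have to be made and C1-O5 has to be broken: how high is the barrier of that step?

In this step, as in every member of its class, a carbon-nitrogen bond forms, a carbon-oxygen bond forms, a carbon-oxygen bond breaks and a carbon-nitrogen double bond becomes a single bond; the members are steps that start from two molecules, all from a public data set and recomputed here. Of a structure only the changing bonds, and which of them have an atom in common, decide on membership; 10 non-hydrogen atoms is the largest member's size.

Let us begin with the ether, ethyl methyl ether. Its O5 carries a methyl group on one side and the methylene carbon C1 on the other, and C1 in turn carries a methyl group. The partner is an imine with a bare nitrogen end: N4 bears one hydrogen and is double-bonded to C8, and C8 bears one hydrogen and an isopropyl group.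

Now the changes. C1-O5 breaks, and the ethyl group leaves O5. N4-C1 forms, which hands that ethyl group to N4. C8-O5 forms, which puts O5 with its methyl group on C8, and C8-N4 drops to a single bond. At the saddle point the reacting atoms N4, C1, O5 and C8 form a ring of four atoms. Two molecules enter the step and one molecule leaves it. In that product, N4 bears hydrogen, C8 and the ethyl group, and C8 bears hydrogen, the isopropyl group, N4 and the methoxy group.

Electronic energies in the gas phase, barriers from the separated molecules; both levels on geometries from B3LYP-D3(BJ)/def2-SVP. Between B3LYP/def2-SVP and B3LYP-D3(BJ)/def2-SVP this step's barrier moves by -7.4 kcal/mol: from 76.5 kcal/mol to 69.1 kcal/mol. The class's own record, 70 steps computed alike: a median move of -5.7 kcal/mol, eight of ten from -7.2 kcal/mol to -4.4 kcal/mol: this step lies under the lower end of that span. Add the class's median to a barrier at B3LYP/def2-SVP: in eight of ten or more of these steps the sum lay within 1.5 kcal/mol of the barrier at B3LYP-D3(BJ)/def2-SVP; on a next step of the class allow for as much. With nothing added this step's barriers at B3LYP/def2-SVP and at B3LYP-D3(BJ)/def2-SVP lie 7.4 kcal/mol apart; adding the median gives 70.8 kcal/mol and leaves 1.7 kcal/mol: outside the allowance. This step is itself among the 70 steps counted.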